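A: The forecaster thought the four-membered ring should be the place to look.

B: Which ring, in which step?

A: This one: `CO[C@H:8]1[C:4](=O)[CH:7]=[C:5]1C(=O)C(F)(F)F>>CO/[CH:8]=[C:5](\C(=O)C(F)(F)F)[CH:7]=[C:4]=O`.

B: Read it off for me, atom by atom.

A: The ring holds C4, C7, C5 and C8. C4 is the ring carbonyl carbon. C8 carries the methoxy group and one hydrogen. C5 carries the trifluoroacetyl group, and C7 is a ring carbon with one hydrogen. On the right the ring is gone: C4-C8 breaks, C5-C8 rises to a double bond, C7-C5 drops to a single bond, and C4-C7 rises to a double bond. C4 ends as the central carbon of a ketene unit.

B: What do we call the step?

A: The step drawn here, read from left to right, is an electrocyclic ring opening of a cyclobutenone to a vinylketene.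

B: What did the forecaster make of the methoxy group?

A: The forecaster reasoned that the methoxy group on C8 should rotate outward away from the breaking bond. It reasoned that a lone pair of that group could then conjugate with the forming double bond and stabilise the transition state.

B: And the trifluoroacetyl group on C5?

A: The forecaster thought it should come into conjugation with the new open system and stabilise the developing ketene.

B: Where did that leave the barrier?

A: The forecaster expected a barrier below that of a bare cyclobutenone, with the outward methoxy group as the reason.

B: And the breaking bond?

A: It should be stretched well beyond a single bond yet still unbroken.

B: Where on the path would the saddle point sit?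

A: The transition state should sit near the middle, neither like the reactant nor like the product.

B: Now the calculation. How long does the breaking bond get?

A: The optimised structures have C4-C8 at 1.57 Å at the reactant end of the path, then C4-C8 at 2.04 Å at the transition state. The forecast of 2.10 Å for C4-C8 is 0.06 Å longer than the calculated value and counts as a hit.

B: What about the other bonds on the list?

A: By bond order is meant the Wiberg bond order in the IAO basis, by charge the IAO charge, at B3LYP-D3(BJ)/def2-SVP. Along the path the bonds change in one stage. The saddle point has C4-C8 with a bond order of 0.43 at the transition state, C4-C7 with a bond order of 1.30 and C5-C8 with a bond order of 1.20. Beside them stands C7-C5 with a bond order of 1.40.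

B: How far along is the bond that breaks?

A: C4-C8 has covered 54% of the way to its product bond order. The blind forecast that the transition state would be central holds: this is a central transition state.

B: On to energies. What is the convention?

A: For all that comes now, the level is ωB97M-V/def2-TZVP//B3LYP-D3(BJ)/def2-SVP in the gas phase and the energies are given in electronic energy, unless something else is named; a barrier is counted from the minimum at the reactant end of the path. The step as a whole has a reaction energy in electronic energy between the minima at the two ends of the path at ωB97M-V/def2-TZVP//B3LYP-D3(BJ)/def2-SVP in the gas phase that comes to -6.6 kcal/mol.

B: Does a polar continuum move the climb?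

A: Going from the gas phase to the SMD (solvation model based on density) continuum model of acetonitrile at B3LYP-D3(BJ)/def2-SVP, in electronic energy, moves the barrier, counted from the reactant at its lowest located minimum, by 0.6 kcal/mol, which counts as about the same.

B: And toluene?

A: Going from the gas phase to the SMD (solvation model based on density) continuum model of toluene at B3LYP-D3(BJ)/def2-SVP, in electronic energy, moves the barrier, counted from the reactant at its lowest located minimum, by 0.4 kcal/mol, which counts as about the same.

B: How high is the climb itself, across the functionals?

A: Keeping the structures of the saddle point and of the minima on both sides as B3LYP-D3(BJ)/def2-SVP gave them, the barrier in electronic energy above the minimum at the reactant end of the path in the gas phase is 17.8 kcal/mol at B3LYP-D3(BJ)/def2-SVP, 16.9 kcal/mol at B3LYP-D3(BJ)/def2-TZVP, 19.2 kcal/mol at PBE0-D3(BJ)/def2-TZVP, 22.1 kcal/mol at ωB97X-D/def2-TZVP and 22.4 kcal/mol at ωB97M-V/def2-TZVP. The blind forecast of 25.0 kcal/mol for the barrier in electronic energy above the minimum at the reactant end of the path at ωB97M-V/def2-TZVP//B3LYP-D3(BJ)/def2-SVP in the gas phase lies 2.6 kcal/mol over the calculated value.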